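Study notes on one radical step, for later me: `C1[CH:1]=[C:4](CC1)[CH:2]CCC/C=C(/c1cccnc1)c1ccccc1.COC(=O)[CH:7]=[CH2:8]>>c1ccc(/C(c2ccccc2)=C/CCC[C@@H:2]([CH2:8][CH:7]C(OC)=O)[C:4]2CCC[CH:1]=2)cn1`.

On seeing the structures the forecaster thought the substrate was an allyl radical delocalised over C2 and C1 through the ring alkene at C4. It reasoned that the secondary end C2 would attack the terminal carbon C8 of the methyl acrylate. It pictured a radical at C7 stabilised by the ester group.

In kind, the step is an attack of a carbon radical on an alkene that bears an acceptor group.

Reading the drawing myself: C2 stands between C4 of a five-membered ring and a chain of three methylene groups. That chain ends in an alkene bearing a phenyl ring and a pyridine ring. In the methyl acrylate, C7 bears the ester group and C8 is the methylene end. As drawn, C2-C8 forms and C8-C7 becomes single. C4-C1 is drawn double on both sides, and C2-C4 is drawn single on both sides.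

How high should the barrier be? The forecaster judged allylic delocalisation to be the main factor. It reasoned that this stabilisation would be sacrificed on bond formation, with only partial compensation from the ester-stabilised radical. The step should then be only moderately exothermic, and that should make the barrier appreciably higher than for an unstabilised alkyl radical. Polar charge transfer toward the ester should lower the barrier a little. Progressive loss of conjugation and of planarity at C2 should add to the cost. The forecaster argued that contacts between the partners would be lost or reorganised going up to the transition state. The barrier should therefore be larger than one counted from separated partners.

For C2-C8 in the transition structure, the forecaster reasoned from a remembered range of separations for radical additions. A stabilised radical with a moderate driving force should fall in the middle of that range.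

Now the calculation. The energies and structures were obtained with OrbMol v2, which is a neural network potential. The scale is gas-phase electronic energy, from the partners' complex.

The step costs an 11.6 kcal/mol barrier. The blind guess of 12.0 kcal/mol for the barrier came out 0.4 kcal/mol too high. A single arrangement and conformer of the partners was followed, and a lower one may exist.

For the energy balance, the computation finds a -11.6 kcal/mol reaction energy from start to end of the path.

Geometry next, one bond at a time. The acrylate double bond shows C8-C7 at 1.33 Å at the reactant end, C8-C7 measuring 1.37 Å in the transition state and C8-C7 measuring 1.48 Å at the end of the path. On the substrate side, the optimised structures have C2-C4 at 1.38 Å in the path's first minimum, C2-C4 measuring 1.43 Å at the transition state and C2-C4 measuring 1.50 Å at the end of the path. The ring bond beside it gives a C4-C1 length of 1.38 Å in the path's first minimum, C4-C1 measuring 1.35 Å at the saddle and C4-C1 measuring 1.33 Å at the end of the path.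

Now the new bond, with a C2-C8 length of 1.56 Å at the product end of the path and C2-C8 measuring 2.16 Å at the saddle point. The forecast of 2.27 Å for C2-C8 was 0.11 Å too long. The potential mimics ωB97M-V/def2-TZVPD.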